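I start with the drawing. `c1ccc(Cc2cccc[c:8]2[CH:9]2[CH2:3][CH2:6][N:1]([C:7](Oc3ccccc3)=[O:4])[CH2:2][CH2:5]2)cc1` At the far left sits a phenyl ring. A methylene bridge ties it to a second benzene ring. Beside the bridge on that second ring stands C8, and C8 is bonded to C9. C9 belongs to a piperidine, and I walk round it: C9-C3, C3-C6, C6-N1, N1-C2, C2-C5, C5-C9. That whole ring is the moving part. C9 and N1 face each other across it. C3 and C5 flank C9, while C2 and C6 flank N1. C9 carries the aryl group and one hydrogen. On N1 sits C7, a carbonyl carbon bearing O4. C7 also carries an oxygen that leads to a third benzene ring. N1 is therefore the nitrogen of a carbamate.

The step is a piperidine ring leaving its chair. The bonds stay as drawn, and I follow only the fold. Behind energies and coordinates stands the neural network potential OrbMol v2. Now I list what the drawing leaves open. Where does the aryl group on C9 stand at the start? What shape does the ring reach at the end? How far does the ring pucker along the way? What happens to the bonds around N1? How does C7-N1 turn at the top of the path? How much energy does the fold cost, and how much does the way back cost?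

I take the aryl group first. In the chair, C8 on C9 is equatorial. The two minima are a chair and a twist-boat. The total pucker of the ring goes from 0.56 Å in the chair to 0.63 Å in the transition state and to 0.79 Å in the twist-boat. Now I look at the other end of the ring. At the saddle point the total of the bond angles around N1 comes to 360°; it is about 360° in the chair and about 355° in the twist-boat. The twist about C7-N1 (zero when flat) is about 0° at the transition state. The potential mimics ωB97M-V/def2-TZVPD. I turn to the energies.

The scale is gas-phase electronic energy, from the starting minimum. The ring climbs over a 6.3 kcal/mol barrier. The path was traced from one starting conformer. The end lies 2.2 kcal/mol above the start. The twist-boat sits behind a return barrier of 4.1 kcal/mol. The opposite chair lies beyond this step and was not calculated.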